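In `C[C@H]1[C@H](C=O)[C@:7]2(C)[N:4]=[N:9][C@H:1]1[N:2]=[N:3]2>>C[C@H]1[C@H](C=O)[C:7](C)=[N:4][N:9]=[CH:1]1.[N:2]#[N:3]`, C7-N3 breaks and N2-C1 breaks. Those are the two bonds lost outright, and nothing new joins two atoms that were apart. Four more bonds change in order as drawn: C7-N4 rises to a double bond, C1-N9 rises to a double bond, N9-N4 drops to a single bond, and N3-N2 rises to a triple bond, which leaves as dinitrogen. In the reactant, C7 carries a methyl group and C1 a hydrogen. These two carbons are tied together by three bridges: N2 and N3, N4 and N9, and the pair of carbons holding the methyl and aldehyde groups.

The step drawn here, read from left to right, is a retro-Diels-Alder loss of dinitrogen from the bicyclic adduct of an azine and an alkene.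

A chemist planning around this step asks one plain thing: how high is the barrier? Then comes a second question: which barrier, when one saddle point can be quoted in several kinds of energy? And how far apart do those quotes lie?

To fix the terms, the level is ωB97M-V/def2-TZVP//B3LYP-D3(BJ)/def2-SVP in the gas phase and the energies are given in electronic energy, unless something else is named; a barrier is counted from the reactant at its lowest located minimum. Start with the bare number: the step faces a barrier of 12.5 kcal/mol in electronic energy above the reactant at its lowest located minimum at ωB97M-V/def2-TZVP//B3LYP-D3(BJ)/def2-SVP in the gas phase. The next kind of energy brings in the zero-point term, and there the step faces a barrier of 10.7 kcal/mol in electronic energy with zero-point energy above the reactant at its lowest located minimum at ωB97M-V/def2-TZVP//B3LYP-D3(BJ)/def2-SVP in the gas phase. Enthalpy comes next, and the step shows a barrier of 10.9 kcal/mol in enthalpy above the reactant at its lowest located minimum at ωB97M-V/def2-TZVP//B3LYP-D3(BJ)/def2-SVP in the gas phase.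

The quantity that enters a rate constant is the cost of reaching the saddle point at a given temperature, with heat and disorder both counted. The plain harmonic version comes to a barrier of 10.4 kcal/mol in free energy (harmonic, 1 atm) above the reactant at its lowest located minimum at ωB97M-V/def2-TZVP//B3LYP-D3(BJ)/def2-SVP in the gas phase. Seen as a shift, going from electronic energy to free energy (harmonic, 1 atm) at B3LYP-D3(BJ)/def2-SVP in the gas phase lowers the barrier, counted from the reactant at its lowest located minimum, by 2.2 kcal/mol. A different treatment of the low modes gives a barrier of 10.4 kcal/mol in free energy (low modes after Grimme, 1 atm) above the reactant at its lowest located minimum at ωB97M-V/def2-TZVP//B3LYP-D3(BJ)/def2-SVP in the gas phase. The remaining switch is the standard state, and that same treatment then gives a barrier of 10.4 kcal/mol in free energy (low modes after Grimme, 1 M) above the reactant at its lowest located minimum at ωB97M-V/def2-TZVP//B3LYP-D3(BJ)/def2-SVP in the gas phase. The harmonic treatment at that standard state shows a barrier of 10.4 kcal/mol in free energy (harmonic, 1 M) above the reactant at its lowest located minimum at ωB97M-V/def2-TZVP//B3LYP-D3(BJ)/def2-SVP in the gas phase.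

Where does the step lead? It ends at `CC1=NN=C[C@@H](C)[C@@H]1C=O`, a six-membered ring, and `N#N`. The step has a reaction energy in electronic energy between the minima at the two ends of the path at B3LYP-D3(BJ)/def2-SVP in the gas phase that comes to -35.3 kcal/mol. The step shows a reaction energy in electronic energy between the minima at the two ends of the path at ωB97M-V/def2-TZVP//B3LYP-D3(BJ)/def2-SVP in the gas phase that comes to -37.7 kcal/mol.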